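Start with what sits on the reacting atoms. The left side holds `[CH3:8][OH:7]` and `Fc1ccccc1[N:3]=[CH2:9]`. C8 carries O7 and three hydrogens, H8 among them, and O7 carries H7. N3 carries a benzene ring and is double-bonded to the methylene end C9. The ring carbon next to the one on N3 bears fluorine.

What happens to these atoms? The reaction as drawn is `[CH3:8][OH:7].Fc1ccccc1[N:3]=[CH2:9]>>[CH2:8]=[O:7].Fc1ccccc1[NH:3][CH3:9]`.

The step drawn here, read from left to right, is an uncatalysed transfer of two hydrogens from an alcohol to an imine.

Which bonds change? H8-C8 and O7-H7 break, while H8-C9 and H7-N3 form. C8-O7 rises to a double bond and C9-N3 drops to a single bond.

How high should the climb be? The forecaster pictured both hydrogens moving at once through a cyclic arrangement. It expected N3 to take a proton and C9 a hydride-like hydrogen in one geometry, with considerable charge separation. The forecaster reasoned that no metal or acid would be there to polarise the imine. It thought this alcohol a weak source of hydrogen because C8 had no alkyl groups to support positive character. The forecaster expected the aryl group and the fluorine to help only a little.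

What should the overall balance be? The forecaster reasoned that the changes at the two molecules would nearly cancel. It thought the new carbonyl poorly stabilised and the conjugation of the imine partly lost. It expected a step close to thermoneutral and slightly downhill.

Now the energies. Energies are given in electronic energy at ωB97M-V/def2-TZVP//B3LYP-D3(BJ)/def2-SVP in the gas phase, unless something else is named, and a barrier is counted from the separated molecules.

The calculation places the saddle point at a barrier of 28.1 kcal/mol in electronic energy above the separated molecules at ωB97M-V/def2-TZVP//B3LYP-D3(BJ)/def2-SVP in the gas phase.

The blind forecast of 37.0 kcal/mol for the barrier in electronic energy above the separated molecules at ωB97M-V/def2-TZVP//B3LYP-D3(BJ)/def2-SVP in the gas phase came out 8.9 kcal/mol too high.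

How far does this number depend on the method? The barrier in electronic energy above the separated molecules in the gas phase, always with the saddle point and the minima on both sides as optimised at B3LYP-D3(BJ)/def2-SVP, comes to 16.8 kcal/mol at B3LYP-D3(BJ)/def2-SVP, 15.1 kcal/mol at PBE0-D3(BJ)/def2-SVP, 26.3 kcal/mol at ωB97X-D/def2-TZVP and 28.1 kcal/mol at ωB97M-V/def2-TZVP.

Take the second entry of that row: set against B3LYP-D3(BJ)/def2-SVP, PBE0-D3(BJ)/def2-SVP//B3LYP-D3(BJ)/def2-SVP lowers the barrier, counted from the separated molecules, by 1.7 kcal/mol, both in electronic energy in the gas phase. Then the third: set against B3LYP-D3(BJ)/def2-SVP, ωB97X-D/def2-TZVP//B3LYP-D3(BJ)/def2-SVP raises the barrier, counted from the separated molecules, by 9.5 kcal/mol, both in electronic energy in the gas phase.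

What does a surrounding continuum do to the barrier? Going from the gas phase to a conductor-like polarizable continuum model of acetonitrile at B3LYP-D3(BJ)/def2-SVP, in electronic energy, raises the barrier, counted from the separated molecules, by 1.8 kcal/mol. A second treatment of the same liquid comes next: going from the gas phase to the SMD (solvation model based on density) continuum model of acetonitrile at B3LYP-D3(BJ)/def2-SVP, in electronic energy, moves the barrier, counted from the separated molecules, by 0.8 kcal/mol, which counts as about the same. The other liquid follows: going from the gas phase to a conductor-like polarizable continuum model of toluene at B3LYP-D3(BJ)/def2-SVP, in electronic energy, raises the barrier, counted from the separated molecules, by 1.1 kcal/mol. Its second treatment closes the series: going from the gas phase to the SMD (solvation model based on density) continuum model of toluene at B3LYP-D3(BJ)/def2-SVP, in electronic energy, moves the barrier, counted from the separated molecules, by 0.3 kcal/mol, which counts as about the same.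

Where does the step lead?

The step has a -3.9 kcal/mol reaction energy in electronic energy between the minima at the two ends of the path at ωB97M-V/def2-TZVP//B3LYP-D3(BJ)/def2-SVP in the gas phase.

It also has a -3.2 kcal/mol reaction energy in electronic energy between the minima at the two ends of the path at B3LYP-D3(BJ)/def2-SVP in the gas phase.

It has a -8.5 kcal/mol reaction energy in electronic energy between the separate, relaxed molecules of the two sides at ωB97M-V/def2-TZVP//B3LYP-D3(BJ)/def2-SVP in the gas phase.

The blind forecast of -3.0 kcal/mol for the reaction energy in electronic energy between the separate, relaxed molecules of the two sides at ωB97M-V/def2-TZVP//B3LYP-D3(BJ)/def2-SVP in the gas phase came out 5.5 kcal/mol too high.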